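Let us begin with what the forecaster could see: the drawn structures and the two bonds that change. It could see no number of the calculation. We put the same thing on the board: `c1cc(ccc1)Sc1n[c:9]([Cl:7])nc2c1ncn2[C@@H]1CNc2c(cccc2)CO1.c1ccn[n-:5]1>>[Cl-:7].c1cc2c(cc1)CO[C@H](n1c3n[c:9](-[n:5]4nccc4)nc(c3nc1)Sc1ccccc1)CN2`. The change drawn is an attack by an anionic nucleophile at an aromatic carbon that bears a halogen. Take the substrate first. C9 carries Cl7 and is bonded to two ring nitrogens, and a phenylthio group stands on the same six-membered ring. In the pyrazolide, N5 is the nitrogen that bears the negative charge as we draw it. C9-N5 forms and Cl7-C9 breaks, with chloride as the second product.

Let us stand where the forecaster stood. The forecaster reasoned that the anion and the neutral substrate would bind tightly in the gas phase. It expected no help for the barrier from that attraction. It reasoned that the amine hydrogen of the fused ring would offer a docking site and that partly giving up this contact would raise the barrier somewhat. The forecaster expected the two flanking ring nitrogens to take up the negative charge well. It judged the pyrazolide a moderate nucleophile because its charge should be spread over two nitrogens. It judged chloride a good leaving group. At the saddle point the forecaster expected C9-N5 to be formed to a good extent but longer than a normal bond. It expected Cl7-C9 to be stretched only moderately because the ring should absorb much of the charge before chloride departs. The forecaster inferred a value for the barrier and a length for each of the two bonds from these points.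

We leave that reasoning there and turn to the calculation. OrbMol v2 (a neural network potential) produced energies and structures. Counting starts at the complex of both partners, in gas-phase electronic energy.

Now the height of the step. On the board we write a barrier that comes to 20.3 kcal/mol. The blind guess of 12.0 kcal/mol for the barrier was 8.3 kcal/mol too low. For the step as a whole we add a reaction energy of -29.1 kcal/mol between the minima at either end, with the products together as one complex. One arrangement and conformer of the partners was followed, and a lower one may exist.

Then the two bonds, one at a time. GFN2-xTB gave the Wiberg bond orders and the charges. On the forming bond we write C9-N5 at 1.42 Å at the path's product end. Beside it come a C9-N5 bond order of 0.36 in the transition state and C9-N5 at 2.05 Å in the transition structure. The guess of 1.88 Å for C9-N5 lay 0.17 Å too short. For the breaking bond the board has Cl7-C9 at 1.75 Å at the reactant end. With that stand a Cl7-C9 bond order of 0.93 at the saddle and Cl7-C9 at 1.77 Å at the saddle. The forecast of 2.03 Å for Cl7-C9 proved 0.26 Å too long. The potential approximates ωB97M-V with def2-TZVPD. To match DFT on steps of this kind, the energy of the saddle point was lowered by three tenths of a kcal/mol.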